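`F[C:5]([CH:6]=[CH2:9])=[CH2:1].CC(=O)/[CH:2]=[CH:4]/Cl`

Six atoms form the ring in which the bonds change at the transition state: C1, C5, C6 and C9 of the diene, and C2 and C4 of the partner `CC(=O)/[CH:2]=[CH:4]/Cl`. Two bonds form, C9-C4 and C1-C2. C6-C5 rises to a double bond, while C9-C6, C5-C1 and C4-C2 each drop to a single bond. The acetyl group stays on C2 and the chlorine on C4. Two dienes enter this ring, and they differ in one group only, the one on C5: the fluoro member starts from `[CH2:9]=[CH:6][C:5](=[CH2:1])F`, the methyl member from `[CH2:9]=[CH:6][C:5](=[CH2:1])C`. C5 forms no new bond of its own. It stands next to C1, one end of the forming bond C1-C2, and C9, the diene's end of C9-C4, lies two bonds away from it. What does this one exchange do to the height of the barrier? Does C1-C2, the bond beside the group, stand differently at the transition state? And what of C9-C4, at the other end of the diene?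

For the energies, barriers are counted from the separated molecules; unless something else is named they are given in electronic energy, in the gas phase, at ωB97M-V/def2-TZVP//B3LYP-D3(BJ)/def2-SVP. In the calculation, from the methyl member to the fluoro member the barrier in electronic energy above the separated molecules at ωB97M-V/def2-TZVP//B3LYP-D3(BJ)/def2-SVP in the gas phase goes up by 1.4 kcal/mol, from 16.8 kcal/mol to 18.2 kcal/mol.

The transition states come next, one member at a time. Wherever the progress of a bond comes up, the bond orders are of Wiberg's kind, in the IAO basis, at B3LYP-D3(BJ)/def2-SVP. The fluoro member opens the comparison. Its fluorine stands on C5, next to C1, and the distance to read is C1-C2: C1-C2 at the transition state of the fluoro member, 2.42 Å, is longer than C9-C4, 2.10 Å. Which of its two new bonds has come further? At the transition state of the fluoro member, C9-C4 is further along than C1-C2. For the methyl group on C5, C1-C2 at the transition state of the methyl member, 2.45 Å, is longer than C9-C4, 2.08 Å. As for progress, at the transition state of the methyl member, C1-C2 is less advanced than C9-C4. Set side by side, the two members are about the same in the C9-C4 distance, the C1-C2 distance, the mean share of their change in bond order that the two forming bonds have made and the synchronicity, all at the transition state. Where on the path does the saddle point stand? The transition state is early in both members.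

Both products carry a ring of six carbon atoms: `CC(=O)[C@H]1CC(F)=CC[C@@H]1Cl` from the fluoro member and `CC(=O)[C@H]1CC(C)=CC[C@@H]1Cl` from the methyl member. Where does the step end? As computed, the reaction energy in electronic energy between the separate, relaxed molecules of the two sides at ωB97M-V/def2-TZVP//B3LYP-D3(BJ)/def2-SVP in the gas phase for the methyl member, -49.0 kcal/mol, and that for the fluoro member, -48.1 kcal/mol, are about the same. A final comparison returns to the barrier: the barrier in electronic energy above the separated molecules at B3LYP-D3(BJ)/def2-SVP in the gas phase for the methyl member, 9.9 kcal/mol, is lower than that for the fluoro member, 11.6 kcal/mol.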